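`CC(=O)[CH:8]=[N+:9]=[N-:4].c1cc([C:2]#[CH:3])co1`

We have two bonds to make, C8-C2 and N4-C3, and none to break; here is the reaction on our board: `CC(=O)[CH:8]=[N+:9]=[N-:4].c1cc([C:2]#[CH:3])co1>>CC(=O)[C@@H:8]1[N:9]=[N:4][CH:3]=[C:2]1c1ccoc1`. As drawn, from left to right, this step is a 1,3-dipolar cycloaddition of a diazo compound to an alkyne. On the diazo side, C8 carries the acetyl group and one hydrogen, and N4 is the terminal nitrogen. On the alkyne side, C2 carries the furan ring and C3 carries the hydrogen. C8-N9 drops to a single bond, and C2-C3, drawn triple on the left, stands double on the right. C8, N9, N4, C3 and C2 close a five-membered ring in the product.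

We optimise the saddle point and the minima on both sides at B3LYP-D3(BJ)/def2-SVP in the gas phase. At the saddle point the reacting atoms form a ring of five atoms, and the structure is s-trans: the oxygen of the carbonyl group on C8 lies on the side of its bond to C8 away from the double bond C8-N9. Every other level we bring in is a single point on those geometries. What does each of them do to the barrier, and by how much? How high is the barrier at each level, and what is the reaction energy? Unless the sentence names something else, read every energy as electronic energy at B3LYP-D3(BJ)/def2-SVP in the gas phase and every barrier as measured from the separated molecules.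

We take the basis set first, on the same functional, and with B3LYP-D3(BJ)/def2-SVP as the reference, B3LYP-D3(BJ)/6-31G(d)//B3LYP-D3(BJ)/def2-SVP gives a barrier, counted from the separated molecules, that is 1.6 kcal/mol lower, in electronic energy in the gas phase. Next we change the functional and the basis set at once, and with B3LYP-D3(BJ)/def2-SVP as the reference, PBE0-D3(BJ)/def2-TZVP//B3LYP-D3(BJ)/def2-SVP gives a barrier, counted from the separated molecules, that is 2.5 kcal/mol higher, in electronic energy in the gas phase. Then we turn to a third functional with its own basis set, and with B3LYP-D3(BJ)/def2-SVP as the reference, ωB97X-D/6-311+G(d,p)//B3LYP-D3(BJ)/def2-SVP gives a barrier, counted from the separated molecules, that is 5.1 kcal/mol higher, in electronic energy in the gas phase.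

Now the barriers themselves, level by level, in that order. We begin from a barrier of 15.3 kcal/mol above the separated molecules, in electronic energy at B3LYP-D3(BJ)/def2-SVP in the gas phase. Beside it we write a barrier of 13.7 kcal/mol above the separated molecules, in electronic energy at B3LYP-D3(BJ)/6-31G(d)//B3LYP-D3(BJ)/def2-SVP in the gas phase. The calculation then gives a barrier of 17.8 kcal/mol above the separated molecules, in electronic energy at PBE0-D3(BJ)/def2-TZVP//B3LYP-D3(BJ)/def2-SVP in the gas phase. The remaining level brings a barrier of 20.4 kcal/mol above the separated molecules, in electronic energy at ωB97X-D/6-311+G(d,p)//B3LYP-D3(BJ)/def2-SVP in the gas phase.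

Now the product side of the board, with the levels in the same order. Computed, the step has a reaction energy of -49.7 kcal/mol between the separate, relaxed molecules of the two sides, in electronic energy at B3LYP-D3(BJ)/def2-SVP in the gas phase. Next to that stands a reaction energy of -53.2 kcal/mol between the separate, relaxed molecules of the two sides, in electronic energy at B3LYP-D3(BJ)/6-31G(d)//B3LYP-D3(BJ)/def2-SVP in the gas phase. Then comes a reaction energy of -53.4 kcal/mol between the separate, relaxed molecules of the two sides, in electronic energy at PBE0-D3(BJ)/def2-TZVP//B3LYP-D3(BJ)/def2-SVP in the gas phase. And for the remaining level we write up a reaction energy of -51.5 kcal/mol between the separate, relaxed molecules of the two sides, in electronic energy at ωB97X-D/6-311+G(d,p)//B3LYP-D3(BJ)/def2-SVP in the gas phase.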